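`C[C:8]([O:1][C@H:2](c1ccco1)[CH:6]=[CH2:9])=[CH2:7]`

What changes in this rearrangement when the 2-furyl group on C2 is replaced by a 2-fluorophenyl group?

Let us begin with the drawings, before any energy comes in. The first member is drawn as `C[C:8]([O:1][C@H:2](c1ccco1)[CH:6]=[CH2:9])=[CH2:7]>>C[C:8](=[O:1])[CH2:7][CH2:9]/[CH:6]=[CH:2]/c1ccco1`. Here C2 carries the 2-furyl group, O1 and C6. C6 is double-bonded to C9, and O1 is joined to C8, which carries a methyl group and is double-bonded to C7. The second member, `C[C:8]([O:1][C@H:2](c1ccccc1F)[CH:6]=[CH2:9])=[CH2:7]`, has a 2-fluorophenyl group on C2, with the fluorine on the ring carbon next to the point of attachment. Every other atom is drawn alike. The change therefore sits directly on an atom that loses a bond: O1-C2 breaks and C7-C9 forms. In the drawn product, C8-O1 and C2-C6 rise to double bonds, while C7-C8 and C6-C9 drop to single bonds.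

From the structures alone, what might one look for? The forecaster pictured a partial positive charge on C2 and, mistakenly, C6 at the transition state; an allyl unit carries such a charge on its ends, here C2 and C9. It reasoned that a group able to donate electron density into that charge would lower the barrier. The forecaster judged the 2-furyl ring a strong donor through its ring oxygen, and it reasoned that the fluorine would weaken the benzene ring as a donor. The forecaster expected the 2-furyl member to have the lower barrier, and it reasoned that donor strength at C2 would set the gap.

For the energies, unless something else is named, an energy here is an electronic energy at ωB97M-V/def2-TZVP on geometries from B3LYP-D3(BJ)/def2-SVP in the gas phase and a barrier is counted from the reactant at its lowest located minimum. The blind forecast that the 2-furyl member would have the lower barrier holds: the barrier in electronic energy above the reactant at its lowest located minimum at ωB97M-V/def2-TZVP//B3LYP-D3(BJ)/def2-SVP in the gas phase for the 2-furyl member, 30.7 kcal/mol, is lower than that for the 2-fluorophenyl member, 33.9 kcal/mol. On the size of the gap, the blind forecast of 3.0 kcal/mol for the gap by which the 2-furyl member would lie below the other, both barriers taken in electronic energy above the reactant at its lowest located minimum at ωB97M-V/def2-TZVP//B3LYP-D3(BJ)/def2-SVP in the gas phase, came out 0.2 kcal/mol too small, which counts as a hit. With the swap on C2, the barrier in electronic energy above the reactant at its lowest located minimum at ωB97M-V/def2-TZVP//B3LYP-D3(BJ)/def2-SVP in the gas phase of the 2-fluorophenyl member lies 3.2 kcal/mol above that of the 2-furyl member. At the geometry's own level, the barrier in electronic energy above the reactant at its lowest located minimum at B3LYP-D3(BJ)/def2-SVP in the gas phase for the 2-fluorophenyl member, 26.1 kcal/mol, is higher than that for the 2-furyl member, 21.7 kcal/mol.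

Now the transition states, each a boat with the reacting atoms in a ring of six atoms. One convention comes in here: the bond orders are of Wiberg's kind, in the IAO basis, at B3LYP-D3(BJ)/def2-SVP. The group stands on C2. The next bond to ask about is O1-C2. The optimised saddle points show C7-C9 at 2.66 Å and O1-C2 at 2.00 Å at the transition state of the 2-furyl member, and C7-C9 at 2.59 Å and O1-C2 at 1.99 Å at the transition state of the 2-fluorophenyl member. The two members are about the same in the O1-C2 distance and the mean share of their change in bond order that the two forming and breaking bonds have made, all at the transition state. That leaves C7-C9, at the other end of the ring. C7-C9 at the transition state of the 2-furyl member, 2.66 Å, is longer than that bond at the transition state of the 2-fluorophenyl member, 2.59 Å.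

Inside each member, at the transition state of the 2-furyl member, O1-C2 is further along than C7-C9, and at the transition state of the 2-fluorophenyl member, C7-C9 is less advanced than O1-C2. How evenly do the two bonds change? The synchronicity at the transition state of the 2-furyl member, 0.47, is smaller than that at the transition state of the 2-fluorophenyl member, 0.53. At the end of the step, the reaction energy in electronic energy between the reactant and the product, each at its lowest located minimum at ωB97M-V/def2-TZVP//B3LYP-D3(BJ)/def2-SVP in the gas phase for the 2-furyl member, -25.0 kcal/mol, is lower than that for the 2-fluorophenyl member, -21.3 kcal/mol.

Does the C7-C9 distance at the transition state go with the barrier in this pair?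

In this pair the lower barrier in electronic energy above the reactant at its lowest located minimum at ωB97M-V/def2-TZVP//B3LYP-D3(BJ)/def2-SVP in the gas phase goes with the longer C7-C9 distance at the transition state.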